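`CC[S:6]([CH2:4][CH3:1])=[N:3]S(=O)(=O)c1cccnc1`

The bonds at stake, by atom label, are H1-N3, H1-C1 and C4-S6, in this step: `CC[S:6]([CH2:4][CH3:1])=[N:3]S(=O)(=O)c1cccnc1>>[CH2:1]=[CH2:4].CC[S:6][NH:3]S(=O)(=O)c1cccnc1`.

As drawn, from left to right, this step is a syn elimination of a sulfilimine over five centres, the nitrogen taking the beta hydrogen, giving an alkene and a sulfenamide.

The left side is one molecule, a sulfilimine. Its sulfur, S6, bears two ethyl groups and is drawn with a double bond to N3. N3 carries a sulfonyl group, whose sulfur holds two oxygens and is tied to a pyridine ring at the three-position. One of the two ethyl groups supplies the reacting carbons: C4 is its methylene carbon, joined to S6, and C1 is its methyl carbon, which carries H1 and two further hydrogens. N3 has no hydrogen on this side.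

On the product side H1-N3 is the new bond. H1-C1 breaks and C4-S6 breaks. The two carbons come off sulfur as one unit. C1-C4, drawn single on the left, rises to a double bond.

The right side is two molecules. One is ethene, made of C1 and C4, each now a methylene end. The other is a sulfenamide: S6 keeps one ethyl group and is drawn with a single bond to N3, and N3 now carries the former H1 beside the sulfonyl group. All three molecules are drawn neutral, with no formal charges.

Each reaction energy is the difference between the separate, relaxed molecules of the two sides: what the product side has, less what the reactant side has; the class is one in which one molecule becomes two; the level is B3LYP-D3(BJ)/def2-SVP in the gas phase, for geometries and harmonic frequencies too; free energies are for ideal gases at 298.15 K, each species at 1 atm; the entropy term of a correction is minus that temperature times the change of entropy, so a loss of entropy gives it a plus sign. For this step the calculation gives a reaction energy of 2.2 kcal/mol in electronic energy and of -11.5 kcal/mol in free energy: its correction is -13.7 kcal/mol. One molecule ends as two, so vibration has turned into free motion: the entropy term alone comes to -11.6 kcal/mol; the remaining -2.1 kcal/mol of the correction comes from zero-point energy and thermal enthalpy. Across all classes, over 8,900 computed steps in which one molecule becomes two (none larger than 27 non-hydrogen atoms), the median of the corrections is -15.2 kcal/mol and four in five fall between -17.1 kcal/mol and -13.4 kcal/mol; without a class to go by, the rule by the count of molecules gives the estimate: the electronic reaction energy less 15.2 kcal/mol, with a margin of 1.9 kcal/mol. The margin is too narrow for some kinds of splitting, though, which take off about 18 kcal/mol. The 95 steps counted for this class have their median correction at -13.7 kcal/mol, and four in five of the corrections lie between -15.0 kcal/mol and -13.3 kcal/mol; this step lies inside that range. The class's own rule puts the reaction energy in free energy of a further step of the class at its electronic reaction energy less 13.7 kcal/mol, margin 1.3 kcal/mol, and at least four in five of the counted corrections lie that near the median; such a margin covers the correction alone and says nothing of how accurate either reaction energy is. On this step, by the count of molecules alone, 2.2 kcal/mol less 15.2 kcal/mol gives -13.0 kcal/mol, which lies 1.5 kcal/mol from the computed -11.5 kcal/mol: inside the count's margin of 1.9 kcal/mol. With the class's median, 2.2 kcal/mol less 13.7 kcal/mol, the estimate for this step, -11.5 kcal/mol, meets the computed value to the tenth; on this step the class's rule is the closer of the two.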